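One bond has to be made in `C[Si](C)(C)O[C:1](=[CH2:9])[CH2:2][S:7][C:6]#[N:4]>>C[Si](C)(C)O[C:1]([CH2:9][N:4]=[C:6]=[S:7])=[CH2:2]`: N4-C9 forms. One bond has to go: S7-C2 breaks. The step drawn here, read from left to right, is a [3,3]-sigmatropic rearrangement of an allylic cyanate or thiocyanate to an isocyanate or isothiocyanate. The reactant, `[CH2:9]=[C:1]([CH2:2][S:7][C:6]#[N:4])O[Si](C)(C)C`, is built on a three-carbon chain of C9, C1 and C2. C9 is a terminal methylene carbon, joined by a double bond to C1. C1 carries no hydrogen: besides C9 it bears C2 and an oxygen atom, and that oxygen bears a trimethylsilyl group. C2 is a methylene carbon with two hydrogens, and its remaining bond goes to S7. S7 is divalent, joined to C2 and to C6. C6 is the carbon of the cyano group, triply bonded to N4, the terminal atom of the molecule. N4 and C9 share no bond in the reactant; the path between them runs through C6, S7, C2 and C1. At the saddle point these six reacting atoms form a ring of six atoms. Along that path C6-S7 rises to a double bond, N4-C6 drops to a double bond, C2-C1 rises to a double bond, and C1-C9 drops to a single bond. The oxygen and its trimethylsilyl group stay on C1, and the carbon-oxygen bond there is none of the bonds that change. New in the product, `[CH2:2]=[C:1]([CH2:9][N:4]=[C:6]=[S:7])O[Si](C)(C)C`, is the N4-C9 bond, which ties an isothiocyanate group to C9: C9 is now a methylene carbon bearing nitrogen, C2 is the terminal methylene carbon of the double bond to C1, and S7 is the terminal atom, bound to C6 alone. Counted from the reactant at its lowest located minimum: electronic energies, gas phase, geometries from B3LYP-D3(BJ)/def2-SVP throughout. -1.7 kcal/mol: by so much this step's barrier moves from B3LYP/def2-SVP, 22.3 kcal/mol, to B3LYP-D3(BJ)/def2-SVP, 20.6 kcal/mol. Over 165 steps of the class, computed alike, that change has a median of -1.8 kcal/mol; its middle eight tenths run from -2.7 kcal/mol to -0.8 kcal/mol: this step lies inside that span. A next step of this class computed alike: its barrier at B3LYP/def2-SVP plus the class's median, give or take 1.0 kcal/mol, is what to expect at B3LYP-D3(BJ)/def2-SVP: it held in eight of ten or more of these steps. For this step too the sum came within the allowance: 20.5 kcal/mol, 0.1 kcal/mol from its barrier at B3LYP-D3(BJ)/def2-SVP. On the same geometries the more reliable ωB97M-V/def2-TZVP gives this step a barrier of 29.6 kcal/mol.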